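Start with what the forecaster could see: the drawn structures, the bonds that change, the level, the medium and the question asked. It had no number of the calculation in front of it. You get the same view now: `FC(F)(F)c1cccc(-c2cn[c:6]([N:9]=[N+:7]=[N-:3])[n:2]c2)c1>>FC(F)(F)c1cccc(-c2cn[c:6]3[n:9][n:7][n:3][n:2]3c2)c1`. The step drawn here, read from left to right, is an azide-tetrazole ring closure.

Read the left side first. What hangs on the pyrimidine ring? At C6 sits an azide chain, running N9, N7, N3, and N3 is its terminal nitrogen. Next to C6 in the ring stands N2. The pyrimidine also carries an aryl ring with a trifluoromethyl group. On the right side, N2-N3 forms. The product has a five-membered ring fused to a six-membered ring.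

How would you estimate the climb from this alone? The forecaster reasoned that the pyrimidine ring and the aryl group would draw density away from N2. That should make N2 a weaker donor and raise the barrier somewhat. The forecaster also expected the azide to be activated by the electron-poor carbon that carries it, which should favour closure. The forecaster judged that a closure of this type would go easily without being spontaneous, and it concluded with one figure for the barrier.

And the geometry? The forecaster pictured the azide already bent at the saddle point, with N2-N3 partly formed. It reasoned that the length of the forming bond would lie roughly midway between the open chain and the product. The forecaster concluded that the transition state would be central.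

Now the calculation. The path runs in one stage. Where does the forming bond stand at the saddle point? The optimised structure has N2-N3 at 1.93 Å at the transition state. The forecast of 2.10 Å for N2-N3 was 0.17 Å too long. The path ends with N2-N3 at 1.35 Å at the product end of the path.

How far have the bonds come? By bond order is meant the Wiberg bond order in the IAO basis, by charge the IAO charge, at B3LYP-D3(BJ)/def2-SVP. Take the two atoms that meet. The open chain has N2 with a charge of -0.33 e at the reactant end of the path, and the saddle point has N2 with a charge of -0.19 e at the transition state. At the other end of the new bond stands N3 with a charge of -0.12 e at the reactant end of the path, then N3 with a charge of -0.06 e at the transition state. The transition state carries a bond order of 0.48 for N2-N3, beside a bond order of 1.22 for C6-N9 and a bond order of 2.07 for N7-N3. N2-N3 has made 39% of its change in bond order. The blind forecast that the transition state would be central does not hold: this is an early transition state.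

Energies next. The level is ωB97M-V/def2-TZVP//B3LYP-D3(BJ)/def2-SVP in the gas phase and the energies are given in electronic energy, unless something else is named; a barrier is counted from the minimum at the reactant end of the path. What separates the two ends of the path? The calculation arrives at a 1.4 kcal/mol reaction energy in electronic energy between the minima at the two ends of the path at ωB97M-V/def2-TZVP//B3LYP-D3(BJ)/def2-SVP in the gas phase. What does a surrounding medium do to the climb? Going from the gas phase to the SMD (solvation model based on density) continuum model of toluene at B3LYP-D3(BJ)/def2-SVP, in electronic energy, lowers the barrier, counted from the reactant at its lowest located minimum, by 1.7 kcal/mol. Next, going from the gas phase to the SMD (solvation model based on density) continuum model of acetonitrile at B3LYP-D3(BJ)/def2-SVP, in electronic energy, lowers the barrier, counted from the reactant at its lowest located minimum, by 3.1 kcal/mol.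

And how high is the barrier itself? In the calculation, keeping the structures of the saddle point and of the minima on both sides as B3LYP-D3(BJ)/def2-SVP gave them, the barrier in electronic energy above the minimum at the reactant end of the path in the gas phase is 25.1 kcal/mol at B3LYP-D3(BJ)/def2-SVP, 27.9 kcal/mol at M06-2X/def2-TZVP, 25.3 kcal/mol at PBE0-D3(BJ)/def2-SVP, 25.4 kcal/mol at ωB97X-D/6-311+G(d,p) and 24.3 kcal/mol at ωB97M-V/def2-TZVP. The blind forecast of 23.0 kcal/mol for the barrier in electronic energy above the minimum at the reactant end of the path at ωB97M-V/def2-TZVP//B3LYP-D3(BJ)/def2-SVP in the gas phase was 1.3 kcal/mol too low, which counts as a hit.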